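Notes to self on the formyl shift in `C=C(C=O)CNC`, forecast and then calculation.

The forecaster's first thought on seeing the structures would be summed up as a four-centre rearrangement. What anyone can read off the drawing comes next. In `C=[C:8]([CH:3]=O)[CH2:9][NH:2]C` the vinylic carbon C8 carries the formyl carbon C3 and the methylene carbon C9. C9 in turn carries the amine nitrogen N2, which also bears a methyl group. The products are `C=[C:8]=[CH2:9]` and `C[NH:2][CH:3]=O`. To get there, N2-C3 forms, C8-C3 breaks and C9-N2 breaks. C9-C8 rises to a double bond, and C8 ends up as the middle carbon of the three-carbon product. The reacting atoms C3, C8, C9 and N2 close a ring of four atoms at the saddle point.

Now the reasoning from the structures alone. The forecaster reasoned that the lone pair on nitrogen would act as a nucleophile toward an electrophilic aldehyde carbon. It reasoned that N2-C3 should therefore start to form before the two cleavages catch up. On the geometry, the forecaster expected N2-C3 to be already on the way to an amide linkage at the saddle point, and it expected C9-N2 to be stretched beyond a normal bond but not dissociated. On the position of the saddle point, the forecaster argued that the product side should gain the stabilisation of an amide, but that it should also have to pay for making a cumulated diene. It reasoned that these two effects would leave the thermodynamics without a strong pull to either side, so the transition state should sit in the middle of the path. On the height, the forecaster thought that a four-membered cyclic array would be geometrically costly. It also thought that cutting a carbon-carbon single bond next to a carbonyl group would be expensive when nothing stabilises an anion. With no catalyst at hand, the forecaster expected a barrier out of reach at room temperature.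

On to the optimised saddle point, starting with the geometry of the new bond. The calculation has N2-C3 measuring 1.53 Å at the transition state, on its way to N2-C3 measuring 1.36 Å at the product end of the path. The blind forecast of 1.76 Å for N2-C3 at the transition state came out 0.23 Å too long.

The next bond to look at is the one between the methylene carbon and nitrogen. It starts with C9-N2 measuring 1.45 Å at the reactant end of the path, and the saddle point shows C9-N2 measuring 2.18 Å at the transition state. For this distance, the forecast of 1.98 Å for C9-N2 came out 0.20 Å too short.

The third bond of the set is the link to the formyl carbon. The optimised structures show C8-C3 measuring 1.50 Å at the reactant end of the path and C8-C3 measuring 1.78 Å at the transition state. The saddle point itself is characterised by a single imaginary frequency of 523i cm-1. Looking at what moves in that mode, of the stretching of the three forming and breaking bonds in the imaginary mode, C8-C3 makes up 63%, and of the stretching of the three forming and breaking bonds in the imaginary mode, C9-N2 makes up 33%.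

How far has each bond come? A convention is needed here: by bond order is meant the Wiberg bond order in the IAO basis, by charge the IAO charge. Going bond by bond, N2-C3 stands at 67% of its change in bond order at the transition state, and C9-N2 stands at 67% of its change in bond order. For the carbon-carbon cleavage, C8-C3 stands at 45% of its change in bond order. Over the whole set, the three forming and breaking bonds have made 60% of their change in bond order on average. As to where on the path the saddle point lies, the blind forecast that the transition state would be central holds: this is a central transition state.

Energies come at the end, and they need their own convention: energies are given in electronic energy at B3LYP-D3(BJ)/def2-SVP in the gas phase, unless something else is named, and a barrier is counted from the minimum at the reactant end of the path. For the two ends of the path I note a reaction energy in electronic energy between the minima at the two ends of the path at B3LYP-D3(BJ)/def2-SVP in the gas phase that comes to 10.8 kcal/mol. At this level and between these minima, the reaction lies further uphill than the forecaster's guess of no strong pull to either side. Single points on the same geometries give a 73.2 kcal/mol barrier in electronic energy above the minimum at the reactant end of the path at M06-2X/def2-TZVP//B3LYP-D3(BJ)/def2-SVP in the gas phase. A second functional yields a 73.3 kcal/mol barrier in electronic energy above the minimum at the reactant end of the path at ωB97M-V/def2-TZVP//B3LYP-D3(BJ)/def2-SVP in the gas phase. The climb on the surface of the geometry optimisation comes out as a 69.1 kcal/mol barrier in electronic energy above the minimum at the reactant end of the path at B3LYP-D3(BJ)/def2-SVP in the gas phase. The blind forecast of 43.0 kcal/mol for the barrier in electronic energy above the minimum at the reactant end of the path at B3LYP-D3(BJ)/def2-SVP in the gas phase came out 26.1 kcal/mol too low.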